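Start with what is drawn. The diene `[CH2:7]=[CH:2][C:8](=[CH2:4])Cl` carries a chlorine on C8, an inner carbon of the four-carbon chain, and its two ends C4 and C7 are plain methylene groups. The alkene `C/[CH:9]=[CH:6]/C#N` has a methyl group on C9 and a cyano group on C6, on opposite sides of the double bond. Two bonds form, C7-C6 and C4-C9, and the product `C[C@H:9]1[CH2:4][C:8](Cl)=[CH:2][CH2:7][C@@H:6]1C#N` is a six-membered ring. In that ring C2-C7, C4-C8 and C6-C9 drop to single bonds and C2-C8 rises to a double bond, with the chlorine still on C8.

From the structures alone, the forecaster reasoned that the cyano group would help the alkene accept electrons and should ease the climb. It thought the methyl group on C9 would push the other way as a weak donor. To the forecaster the chlorine should matter hardly at all. For the energy released, the forecaster argued that trading two pi bonds for two sigma bonds should pay well, and it expected the lost conjugation of the cyano group with the alkene to take something back.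

Now the energies need a convention: what follows is electronic energy at ωB97M-V/def2-TZVP on geometries from B3LYP-D3(BJ)/def2-SVP in the gas phase wherever nothing else is named, with each barrier counted from the separated molecules. For the endo saddle point, a ring of six reacting atoms, the calculation finds a 22.0 kcal/mol barrier in electronic energy above the separated molecules at ωB97M-V/def2-TZVP//B3LYP-D3(BJ)/def2-SVP in the gas phase. On the height of the climb, the blind forecast of 23.0 kcal/mol for the barrier in electronic energy above the separated molecules at ωB97M-V/def2-TZVP//B3LYP-D3(BJ)/def2-SVP in the gas phase was 1.0 kcal/mol too high, which counts as a hit. The ring closure itself comes with a reaction energy of -46.8 kcal/mol in electronic energy between the separate, relaxed molecules of the two sides at ωB97M-V/def2-TZVP//B3LYP-D3(BJ)/def2-SVP in the gas phase. The blind forecast of -36.0 kcal/mol for the reaction energy in electronic energy between the separate, relaxed molecules of the two sides at ωB97M-V/def2-TZVP//B3LYP-D3(BJ)/def2-SVP in the gas phase was 10.8 kcal/mol too high.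

The same saddle point can be quoted in other kinds of energy. As a start, going from electronic energy to electronic energy with zero-point energy at B3LYP-D3(BJ)/def2-SVP in the gas phase raises the barrier, counted from the separated molecules, by 1.8 kcal/mol. One kind further, going from electronic energy to enthalpy at B3LYP-D3(BJ)/def2-SVP in the gas phase moves the barrier, counted from the separated molecules, by 1.0 kcal/mol, which counts as about the same. The free energy is a different matter: the computed value is a 36.8 kcal/mol barrier in free energy (harmonic, 1 atm) above the separated molecules at ωB97M-V/def2-TZVP//B3LYP-D3(BJ)/def2-SVP in the gas phase. With the soft vibrations handled after Grimme, the result is a 37.3 kcal/mol barrier in free energy (low modes after Grimme, 1 atm) above the separated molecules at ωB97M-V/def2-TZVP//B3LYP-D3(BJ)/def2-SVP in the gas phase. The standard state of a free energy for dissolved species fixes every species at a concentration of one mole per litre in place of the pressure of one atmosphere used for gases. Quoted for that state, the harmonic number becomes a 34.9 kcal/mol barrier in free energy (harmonic, 1 M) above the separated molecules at ωB97M-V/def2-TZVP//B3LYP-D3(BJ)/def2-SVP in the gas phase.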